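`c1coc([C:8]2=[CH:5][C@@H:10]3[CH:6]=[CH:1][C@H:3]2[CH2:7][CH2:11]3)n1`

One ring atom is all that separates these two substrates. The group on C8 is a 2-furyl ring in one and an oxazol-2-yl ring in the other. In both, the carbon joined to C8 has the ring oxygen on one side; on its other side the 2-furyl ring has a carbon with its hydrogen, where the oxazol-2-yl ring has a nitrogen. The oxazol-2-yl reaction is `c1coc([C:8]2=[CH:5][C@@H:10]3[CH:6]=[CH:1][C@H:3]2[CH2:7][CH2:11]3)n1>>c1coc(-[c:8]2[cH:3][cH:1][cH:6][cH:10][cH:5]2)n1.[CH2:7]=[CH2:11]`, and the 2-furyl one is `c1coc([C:8]2=[CH:5][C@@H:10]3[CH:6]=[CH:1][C@H:3]2[CH2:7][CH2:11]3)c1>>c1coc(-[c:8]2[cH:3][cH:1][cH:6][cH:10][cH:5]2)c1.[CH2:7]=[CH2:11]`.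

Read the drawing. A six-membered ring carrying the group is bridged by the two-carbon unit C7-C11. Two bonds break, C3-C7 and C10-C11. C7 and C11 leave as ethylene, and the ring that stays behind becomes a benzene ring with the group still on it. C8 itself keeps all three of its neighbours. It is bonded directly to C3, one end of C3-C7, so the group sits next to an atom at which a bond breaks. C10, on C10-C11, is reached from C8 through C5.

Does swapping one ring atom, out on the group, change the height of the barrier at all? If it does, is the change felt at C3-C7, the bond beside the group, or at C10-C11 across the ring? And does the step end in a different place?

Begin with the barrier. Unless something else is named, barriers are counted from the reactant at its lowest located minimum and given in electronic energy, in the gas phase, at ωB97M-V/def2-TZVP//B3LYP-D3(BJ)/def2-SVP. For this pair of substrates, going from the 2-furyl member to the oxazol-2-yl member lowers the barrier in electronic energy above the reactant at its lowest located minimum at ωB97M-V/def2-TZVP//B3LYP-D3(BJ)/def2-SVP in the gas phase by 1.1 kcal/mol, from 36.7 kcal/mol to 35.6 kcal/mol.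

Now the saddle points, one substrate beside the other. For what comes next, the bond orders are of Wiberg's kind, in the IAO basis and the charges are IAO charges, at B3LYP-D3(BJ)/def2-SVP. The bond to ask about at the start is C3-C7, beside the group; then comes C10-C11 across the ring, and with them the charges on the four carbons at their ends. The two members are about the same in the share of its change in bond order that C3-C7 has made, the share of its change in bond order that C10-C11 has made, the charge on C3, the charge on C10, the charge on C11 and the charge on C7, all at the transition state. Inside one substrate the two breaking bonds can be set against each other: C10-C11 and C3-C7 are about equally far along at the transition state of the 2-furyl member. And where on the path does each saddle point stand? The transition state is central in both members.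

Then the far end of the step, with the biaryl and ethylene apart from each other. The reaction energy in electronic energy between the separate, relaxed molecules of the two sides at ωB97M-V/def2-TZVP//B3LYP-D3(BJ)/def2-SVP in the gas phase for the 2-furyl member, 2.4 kcal/mol, and that for the oxazol-2-yl member, 2.3 kcal/mol, are about the same. Last, for the calculation behind the geometries, the barrier in electronic energy above the reactant at its lowest located minimum at B3LYP-D3(BJ)/def2-SVP in the gas phase for the 2-furyl member, 30.3 kcal/mol, and that for the oxazol-2-yl member, 29.4 kcal/mol, are about the same.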